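What could the forecaster see, and what could it not? It saw the drawn structures and the bonds that change. It saw no number from the calculation, neither an energy nor a length. The drawing is this: `CCCC[N@H+:7]([C@@H]1[C@H]2O[C@H](CO)[C@@H](O)[C@H](O)[C@H]21)[C@@:11](Oc1ccccc1)(OC(C)(C)C)[O-:6].[nH:10]1[c:2](=[O:1])cccc1>>C(C)(C)(C)O[C@:11](Oc1ccccc1)([N:7]([C@H]1[C@H]2[C@@H]1O[C@@H]([C@@H](O)[C@@H]2O)CO)CCCC)[OH:6].c1ccc[c:2]([n:10]1)[OH:1]`. As drawn, the step is a proton relay via 2-pyridone which converts a zwitterionic tetrahedral adduct into the neutral form.

What can anyone read off that drawing? In the substrate, N7 carries H7, a butyl group and a formal positive charge. O6 carries a formal negative charge. N7 and O6 are both bonded to C11, which also bears a phenoxy oxygen and a tert-butoxy oxygen. In the pyridone, H10 is bonded to N10, and O1 is double-bonded to C2. On the right of the arrow, the former H10 is bonded to O6, the former H7 is bonded to O1, and the formal charges are gone. Two bonds form, O6-H10 and H7-O1. Two bonds break, N7-H7 and N10-H10.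

What would somebody commit to with only these drawings? The forecaster reasoned that in the gas phase the charge-separated adduct would have only its contacts with the pyridone to stabilise it. The forecaster argued that the alkoxide would be very basic and that the ammonium would be a strong acid. Removing the charge separation should release a great deal of energy, so the barrier should be little more than the cost of shifting the two protons within strong contacts. The forecaster judged the pull of the alkoxide on H10 to be the more favourable part, because a protonated pyridone oxygen would be a very poor intermediate, whereas a transient pyridonate would be neutralised at once by the nearby ammonium. H10 should therefore be close to O6 at the saddle point. H7 should remain mainly on N7, with H7-O1 a short contact.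

Before any height can be trusted, its source has to be known. The neural network potential OrbMol v2 produced geometries and energies. The zero is the minimum at the start of the path, in gas-phase electronic energy; at the reactant end the molecules form a single complex.

How high, then, is the climb? This step carries a barrier of 5.7 kcal/mol. The blind guess of 3.0 kcal/mol for the barrier proved 2.7 kcal/mol too low. Just one starting arrangement and conformer of the partners was followed.

Where does H10 stand at the transition state? The reactants show N10-H10 at 1.05 Å at the reactant end of the path, and the transition state shows N10-H10 measuring 1.36 Å in the transition state. On the oxygen side, the transition state has O6-H10 at 1.14 Å at the saddle point. The guess of 1.17 Å for O6-H10 ended up 0.03 Å too long. The product has an O6-H10 separation of 0.99 Å at the path's product end.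

Lengths alone leave open how much of each bond is present, and that needs a second measure. The bond orders are Wiberg's, taken from GFN2-xTB. For the two bonds at H10, the saddle point has a bond order of 0.52 for O6-H10 at the saddle and a bond order of 0.35 for N10-H10.

What about H7? The reactants show N7-H7 measuring 1.04 Å at the path's start, and the transition state shows an N7-H7 distance of 1.10 Å at the transition state. N10-H10 at the saddle, 1.36 Å, is longer than N7-H7, 1.10 Å. The saddle point also has a bond order of 0.70 for N7-H7 at the saddle and a bond order of 0.19 for H7-O1. Two other bonds belong in this picture, C11-O6 and O1-C2. For them, the transition state has a bond order of 1.13 for C11-O6 and a bond order of 1.38 for O1-C2.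

One distance remains to be asked about, the contact between H7 and O1. The product has H7-O1 of length 1.00 Å at the path's end. The saddle point has H7-O1 measuring 1.49 Å at the saddle point. The guess of 1.45 Å for H7-O1 turned out 0.04 Å too short. The potential approximates ωB97M-V with def2-TZVPD. One shift fitted to DFT on similar steps lowered the energy of the saddle point by three tenths of a kcal/mol. Electronic energies include no zero-point energy, and a hydrogen moves in this step.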